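Which end joins which end in `[CH:6]#[N+:3][NH-:1].CCO[CH:5]=[C:7](C)C>>CCO[C@@H:5]1[NH:1][N:3]=[CH:6][C:7]1(C)C`? The forecaster thought of that question on seeing the two structures.

The step drawn here, read from left to right, is a 1,3-dipolar cycloaddition of a nitrile imine to an alkene.

Partner A is `[CH:6]#[N+:3][NH-:1]`, which bears N1, N3 and C6, and partner B is `CCO[CH:5]=[C:7](C)C`, which bears C5 and C7.

Partner A is a chain of three atoms, C6, N3 and N1, with a positive charge on N3 and a negative charge on N1. C6 carries one hydrogen and is triple-bonded to N3, and N1 carries one hydrogen. Partner B has one carbon-carbon double bond, C7-C5, with the ethoxy group on C5 and two methyl groups on C7. C6 and N1 are the ends of the chain, and C7 and C5 are the ends of the double bond. On the right of the arrow, C6-C7 and N1-C5 are the two new bonds, and they close a five-membered ring of C5, N1, N3, C6 and C7. C7-C5 drops to a single bond. C6-N3, a triple bond on the left, is a double bond on the right.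

The forecaster reasoned that the ethoxy group on C5 would push electron density onto C7. It reasoned that C7 would be the nucleophilic end of the double bond and C5 the electrophilic end. To the forecaster, C6 was the electrophilic end of partner A and N1 its nucleophilic end. The forecaster expected C6 to engage C7 and N1 to engage C5. The forecaster concluded that C6-C7 should run ahead of N1-C5 at the transition state. The forecaster thought the two methyl groups on C7 would stretch C6-C7 somewhat. It still expected C6-C7 to be the shorter of the two forming bonds.

The forecaster judged partner A to be a reactive dipole and partner B to be electron-rich. It expected the cost above the complex to lie mainly in lost rotational freedom and in bending the dipole. It expected the two methyl groups on C7 to add to that cost. The forecaster expected a strongly exergonic step from the making of two ring bonds at the expense of two pi bonds. It reasoned that the transition state should therefore lie early, with both forming bonds still long.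

Now the calculation. The saddle point between the two ends of the path has a single imaginary frequency of 311i cm-1. In that motion, C6-C7 makes up 80% of the stretching of the two forming bonds in the imaginary mode, and N1-C5 makes up 20% of the stretching of the two forming bonds in the imaginary mode.

The optimised structure has a C6-C7 distance of 2.14 Å at the transition state. The forecast of 2.20 Å for C6-C7 came out 0.06 Å too long, which counts as a hit. The second forming bond stands at an N1-C5 distance of 2.71 Å. The forecast of 2.55 Å for N1-C5 came out 0.16 Å too short. In the closed ring, the path ends with a C6-C7 distance of 1.52 Å at the product end of the path and an N1-C5 distance of 1.46 Å.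

A word on the scale for the bonds: the charges are IAO charges and the bond orders are of Wiberg's kind, in the IAO basis, at B3LYP-D3(BJ)/def2-SVP. The transition state carries a C6-C7 bond order of 0.32 at the transition state and an N1-C5 bond order of 0.14. Among the bonds already in place, the same structure has a C6-N3 bond order of 2.02, a C7-C5 bond order of 1.49 and an N3-N1 bond order of 1.45. C6-C7 has made 33% of its change in bond order, and N1-C5 has made 14% of its change in bond order. On average the two forming bonds stand at 24% of their change in bond order. The blind forecast that the transition state would be early holds: this is an early transition state.

The orbitals of the separate partners come next. Partner A has the HOMO of partner A at -6.5 eV at B3LYP-D3(BJ)/def2-SVP and the LUMO of partner A at -0.7 eV at B3LYP-D3(BJ)/def2-SVP. Partner B has the HOMO of partner B at -5.6 eV at B3LYP-D3(BJ)/def2-SVP and the LUMO of partner B at 1.0 eV at B3LYP-D3(BJ)/def2-SVP. The gap from the HOMO of partner A to the LUMO of partner B at B3LYP-D3(BJ)/def2-SVP, 7.5 eV, is larger than the gap from the HOMO of partner B to the LUMO of partner A at B3LYP-D3(BJ)/def2-SVP, 5.0 eV.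

Now the energies. Unless something else is named, barriers are counted from the complex of the two partners and given in free energy (harmonic, 1 atm), in the gas phase, at ωB97M-V/def2-TZVP//B3LYP-D3(BJ)/def2-SVP.

Bending the partners into shape has its price. The electronic distortion energy of partner B at B3LYP-D3(BJ)/def2-SVP in the gas phase, 6.9 kcal/mol, is smaller than that of partner A, 14.5 kcal/mol. Against that price stands an electronic interaction energy of -16.6 kcal/mol between the two distorted partners at the transition state at B3LYP-D3(BJ)/def2-SVP in the gas phase. For the step as a whole, the calculation gives a reaction energy of -54.3 kcal/mol in free energy (harmonic, 1 atm) between the minima at the two ends of the path at ωB97M-V/def2-TZVP//B3LYP-D3(BJ)/def2-SVP in the gas phase. A first figure for the climb is a barrier that comes to 4.9 kcal/mol in electronic energy above the separated molecules at B3LYP-D3(BJ)/def2-SVP in the gas phase. The climb from the complex comes out as a barrier that comes to 17.9 kcal/mol in free energy (harmonic, 1 atm) above the complex of the two partners at ωB97M-V/def2-TZVP//B3LYP-D3(BJ)/def2-SVP in the gas phase. The blind forecast of 15.0 kcal/mol for the barrier in free energy (harmonic, 1 atm) above the complex of the two partners at ωB97M-V/def2-TZVP//B3LYP-D3(BJ)/def2-SVP in the gas phase came out 2.9 kcal/mol too low.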